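Start with me at the reactant end of the path, with the ring in front of you. Here is the reaction as drawn: `C[C:3]1=[C:8](C(F)(F)F)[CH2:7][N:9]=[N:1][CH2:4]1>>C[C:3]([C:8](C(F)(F)F)=[CH2:7])=[CH2:4].[N:9]#[N:1]`.

As drawn, from left to right, this step is a retro-Diels-Alder loss of dinitrogen from a 3,6-dihydropyridazine to a diene.

What do you have on the left? Walk round the ring of `C[C:3]1=[C:8](C(F)(F)F)[CH2:7][N:9]=[N:1][CH2:4]1` and count: C3, C8, C7, N9, N1, C4, six atoms in all. C3 carries a methyl group. C8 carries the trifluoromethyl group. These two carbons share the one carbon-carbon double bond of the ring. C7 and C4 are the two methylene carbons, and each of them is tied to one nitrogen. N9 and N1 share a double bond with each other.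

And on the right? Two molecules stand there. One is `N#N`, made of the two ring nitrogens. The other is `C[C:3]([C:8](C(F)(F)F)=[CH2:7])=[CH2:4]`, an open chain of four carbons, C7, C8, C3 and C4, with the methyl and trifluoromethyl groups still on their original atoms.

Now compare the two sides, bond by bond. C7-N9 breaks. C4-N1 breaks. Those are the two bonds that are lost, and each methylene carbon parts from its nitrogen. N1-N9 rises to a triple bond. C7-C8 rises to a double bond, and so does C3-C4. C8-C3 drops to a single bond. Notice that every bond on the right joins atoms that are already bonded on the left.

That leaves you with three questions. How high is the barrier? Where on the path does the transition state lie? In how many stages do the bonds change?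

Here is the convention for the numbers: barriers are counted from the minimum at the reactant end of the path; unless something else is named they are given in electronic energy, in the gas phase, at B3LYP-D3(BJ)/def2-SVP. Also, bond orders are Wiberg bond orders in the IAO basis.

Now go onto the climb and keep your eye on the two carbon-nitrogen bonds that have to go. 25% into the stretch of the path in which the bonds change, the electronic energy at B3LYP-D3(BJ)/def2-SVP in the gas phase stands at 10.3 kcal/mol above the minimum at the reactant end of the path; C7-N9 is 1.74 Å long (bond order 0.67), C4-N1 is 1.84 Å long (0.61).

How high is the top? Computed, the climb comes out as a barrier of 10.7 kcal/mol in electronic energy above the minimum at the reactant end of the path at B3LYP-D3(BJ)/def2-SVP in the gas phase. Right beside it stands a barrier of 13.5 kcal/mol in electronic energy above the minimum at the reactant end of the path at ωB97M-V/def2-TZVP//B3LYP-D3(BJ)/def2-SVP in the gas phase.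

Where does that top lie? The transition state comes at 29% of the stretch of the path in which the bonds change. Judged by how far the bond changes have come, the transition state is early.

And the stages? Along the path the bonds change in one stage.

Where does each of the two breaking bonds reach the midpoint of its change? C7-N9 reaches half of its change at 37% of the stretch of the path in which the bonds change, and C4-N1 reaches half of its change at 34% of that stretch.

Now go on past the transition state and look once more at the same two carbon-nitrogen distances, this time at the far side of the stretch. 96% into the stretch of the path in which the bonds change, the electronic energy at B3LYP-D3(BJ)/def2-SVP in the gas phase stands at 19.6 kcal/mol below the minimum at the reactant end of the path; C7-N9 is 2.48 Å long (bond order 0.06), C4-N1 is 2.52 Å long (0.05). The point at 96% of that stretch is not the path's end: its energy stands 11.2 kcal/mol above the minimum at the product end of the path. The whole step has a reaction energy in electronic energy between the minima at the two ends of the path at B3LYP-D3(BJ)/def2-SVP in the gas phase that comes to -30.8 kcal/mol. B3LYP-D3(BJ)/def2-SVP puts this step's reaction energy too high: on the same geometries ωB97M-V/def2-TZVP gives -36.0 kcal/mol.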